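Which bonds have to change when the ketene and the alkene react in `O=[C:8]=[CH2:6].CO[C:1](OC)=[CH2:5]>>CO[C:1]1(OC)[C:8](=O)[CH2:6][CH2:5]1`?

As drawn, from left to right, this step is a [2+2] cycloaddition of a ketene with an alkene to a cyclobutanone.

Two bonds form: C6-C5 joins the two methylene carbons, and C8-C1 joins the carbonyl carbon of the ketene to the alkene carbon that carries the methoxy groups. In the ketene, `[CH2:6]=[C:8]=O`, C8 bears the oxygen and is double-bonded to C6; C6-C8 drops to a single bond. In the alkene, `[CH2:5]=[C:1](OC)OC`, C1 bears two methoxy groups and is double-bonded to C5; C1-C5 drops to a single bond. The product, `CO[C:1]1(OC)[CH2:5][CH2:6][C:8]1=O`, has a four-membered ring of C1, C8, C6 and C5, and it is a ketone at C8, with the two methoxy groups on the neighbouring ring atom C1.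

Barriers are told in electronic energy, at B3LYP-D3(BJ)/def2-SVP; a barrier is counted from the separated molecules; no structure was relaxed in a solvent model: each such model acts on the gas-phase geometries as they are. For this step the calculation gives a barrier of 32.7 kcal/mol in the gas phase and of 31.3 kcal/mol in a conductor-like polarizable continuum model of acetonitrile; that makes a shift of -1.4 kcal/mol. Among the steps counted for the class, 72 in all, the shift of the barrier has -3.5 kcal/mol as its median and -5.8 kcal/mol to -1.8 kcal/mol as the span of eight in ten; this step is one of the counted; it lies above that span. With a further step of the class in view, the barrier in the conductor-like model of acetonitrile is estimated as the one in the gas phase less 3.5 kcal/mol; that estimate has a margin of 2.3 kcal/mol, the span's greatest distance from the median; the margin is as wide as the shift scatters in the class and says nothing of a model's accuracy; the margin of this class is larger than half of its median shift (2.3 kcal/mol against 3.5 kcal/mol): in eight of ten counted steps the barrier shifts the same way, by -5.8 kcal/mol at one end and -1.8 kcal/mol at the other. Carried out on this step, the rule gives 32.7 kcal/mol less 3.5 kcal/mol, that is 29.2 kcal/mol, and the calculation in the conductor-like model of acetonitrile has 31.3 kcal/mol, so that 2.1 kcal/mol lies between the two, inside the margin; had nothing been taken off, only 1.4 kcal/mol would lie between the two: this step is served better without the rule; a step past the span's end nearer the median may still be inside the margin, which goes by the longer side.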